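The drawing shows the groups on and next to the reacting atoms: `[H]/N=[CH:5]/[O:1]CC#N.O=[CH:3]O>>N#CC[OH:1].[H]/N=[CH:5]/[C:3](=O)O`. This step is classed by the bonds that change in it: a carbon-carbon bond forms, a hydrogen-oxygen bond forms, a carbon-hydrogen bond breaks and a carbon-oxygen bond breaks; the other members are steps that start from two molecules, taken from a public data set and computed anew, that share this pattern. The sorting looks at the changing bonds and at which of them share an atom, at nothing beyond in the molecules; the members hold up to 10 non-hydrogen atoms. In `[H]/N=[CH:5]/[O:1]CC#N`, C5 is an imine carbon: it bears one hydrogen, a double bond to a nitrogen that carries a hydrogen of its own, and a single bond to O1. O1 joins C5 to a methylene group, and the methylene group bears a cyano group. The other molecule, `O=[CH:3]O`, is formic acid. Its carbon, C3, bears H3, a carbonyl oxygen and a hydroxyl group. H3 is the hydrogen on carbon, and the hydroxyl hydrogen of the acid is a different atom. C3 and C5 each bear one hydrogen, a double bond to a heteroatom and a single bond to an oxygen. The H3-C3 bond breaks and the O1-C5 bond breaks; the O1-H3 bond forms and the C3-C5 bond forms. At the saddle point the reacting atoms C3, H3, O1 and C5 form a ring of four atoms. In `N#CC[OH:1]`, O1 is now a hydroxyl oxygen bearing the former H3; in `[H]/N=[CH:5]/[C:3](=O)O`, the imine carbon C5 now bears C3, a carboxylic acid carbon. Measured from the separated molecules, the two barriers share one level, B3LYP-D3(BJ)/def2-SVP, which also gave geometries and harmonic frequencies; each gas counts as ideal, 1 atm, 298.15 K; in this class two molecules meet at the saddle point. To the electronic barrier are added the changes in zero-point energy and thermal enthalpy and the entropy term, which is minus the temperature times the change in entropy. For this step the calculation gives 79.1 kcal/mol in electronic energy and 86.7 kcal/mol in free energy: its correction is +7.6 kcal/mol. By itself the entropy term is +10.8 kcal/mol: two molecules that moved freely are one unit at the saddle point, and that motion is now vibration. Over 71 counted steps of the class: a median correction of +8.2 kcal/mol, +6.4 kcal/mol to +9.4 kcal/mol for four in five; this step's correction lies inside that range. The rule to carry over: electronic barrier plus 8.2 kcal/mol gives the barrier in free energy, within 1.8 kcal/mol for at least four in five counted steps. Checked on this step itself: 87.3 kcal/mol from the rule, 86.7 kcal/mol from the calculation, a distance of 0.6 kcal/mol, inside the margin.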